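`c1(c(cn(n1)C)C[N:2](C)CC(=O)Nc1ccc(cc1)Br)C.C[CH2:5][Br:3]`

Look at the nitrogen N2 in `c1(c(cn(n1)C)C[N:2](C)CC(=O)Nc1ccc(cc1)Br)C.C[CH2:5][Br:3]>>Cc1nn(C)cc1C[N@+:2](C)(CC(=O)Nc1ccc(Br)cc1)[CH2:5]C.[Br-:3]`. It carries three carbon groups: a methyl group, a methylene joined to a dimethylpyrazole ring, and a methylene joined to an amide carbonyl, whose nitrogen bears a bromophenyl ring. C5 of the bromoethane carries a methyl group, two hydrogens and Br3. In the product N2 bears four carbon groups and a positive charge, and Br3 stands apart as bromide. So N2-C5 forms and C5-Br3 breaks.

The step is a displacement of halide from an alkyl halide by a tertiary amine.

How high is the barrier of this step? Does the number stay put when the kind of energy changes? From where is it counted?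

The geometries and energies are those of a neural network potential, OrbMol v2. For this step, gas-phase electronic energy is meant, measured from the separate molecules, save where noted. The calculation gives the step a 21.7 kcal/mol barrier in electronic energy above the isolated molecules. The barrier comes from one initial conformer.

Electronic energy leaves the vibrations out. Free energy brings them in, and here the soft ones get special treatment. Low modes after Grimme means that each vibration's entropy lies between that of a harmonic oscillator and that of a free rotor, and the softer the vibration, the closer to the rotor, while zero-point energy and enthalpy stay harmonic. On the scale of free energy (low modes treated after Grimme, 1 atm and 298 K), the barrier from the separate molecules is 14.2 kcal/mol higher than in electronic energy. On that count the step carries a 35.9 kcal/mol barrier in free energy above the separated molecules.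

Now the other question: from where is the barrier counted? With two partners there are two choices, and the calculation holds a number for each. The same saddle point also carries a 27.0 kcal/mol barrier in electronic energy above the complex of the two partners. From the complex of both partners the electronic barrier is 5.3 kcal/mol higher than from the separated molecules. Switching to free energy, the saddle point shows a 29.0 kcal/mol barrier in free energy above the partners' complex. The potential imitates ωB97M-V with def2-TZVPD.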